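Which hydrogen of `COC(=O)[CH2:1][C:6](C)([CH3:2])[N+:9](=[O:11])[O-:8]` goes over to O8 of the nitro group: one from the two methyl groups on C6, or one from the methylene between C6 and the ester group?

Read the structure first. C6 carries N9, the two methyl groups and the methylene. N9 carries O8 and O11, and O8 is the oxygen that takes the hydrogen in both drawings.

The methyl hydrogen path as drawn: `COC(=O)C[C:6](C)([CH3:2])[N+:9](=[O:11])[O-:8]>>COC(=O)C[C:6](C)=[CH2:2].[N:9](=[O:11])[OH:8]`. C2 is the methyl carbon here and H2 is the hydrogen that moves. H2-C2 breaks, H2-O8 forms and C6-N9 breaks, while C2-C6 rises to a double bond. The products are `C=C(C)CC(=O)OC` and `O=NO`.

The methylene hydrogen path as drawn: `COC(=O)[CH2:1][C:6](C)(C)[N+:9](=[O:11])[O-:8]>>COC(=O)[CH:1]=[C:6](C)C.[N:9](=[O:11])[OH:8]`. C6, N9, O8 and O11 keep their names. C1 is the methylene carbon, now next to the ester group, and H1 is the hydrogen that moves. H1-C1 breaks, H1-O8 forms and C6-N9 breaks, while C1-C6 rises to a double bond. The products are `COC(=O)C=C(C)C` and `O=NO`.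

On each path the drawing has one bond forming and two breaking, and the departing group is identical. The fork lies in the carbon that gives up its hydrogen and in the position of the new double bond.

Convention for all that comes: by bond order is meant the Wiberg bond order in the IAO basis, by charge the IAO charge, at B3LYP-D3(BJ)/def2-SVP.

Open points for these notes. How far has each changing bond come at each transition state? How high is each barrier above the common reactant? Once the barriers stand, what differs between the two saddle points?

Take the methyl hydrogen path. On its hydrogen transfer, H2-C2 has covered 58% of the way to its product bond order at the transition state of the methyl hydrogen path, and H2-O8 has covered 53% of the way to its product bond order. For the bond to nitrogen, C6-N9 has covered 77% of the way to its product bond order. The moving hydrogen and the carbon it leaves carry charge as well: the optimised structure has H2 with a charge of 0.28 e and C2 with a charge of -0.44 e.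

Now the methylene hydrogen path. Its transition state is s-cis: the non-reacting carbonyl group on C1 has its oxygen on the same side of its bond to C1 as the forming double bond C1-C6. On the hydrogen transfer of this path, H1-C1 has covered 63% of the way to its product bond order at the transition state of the methylene hydrogen path, and H1-O8 has covered 58% of the way to its product bond order. For the bond to nitrogen, C6-N9 has covered 65% of the way to its product bond order. Comparing the two breaking bonds here, C6-N9 and H1-C1 are about equally far along at the transition state of the methylene hydrogen path. The optimised structure has H1 with a charge of 0.30 e at the transition state of the methylene hydrogen path and C1 with a charge of -0.37 e.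

Where do these saddle points stand along the way from reactant to products? The transition state is late in both paths.

Now the heights, both counted from the one shared reactant. The setting, unless another is named: electronic energy, ωB97M-V/def2-TZVP//B3LYP-D3(BJ)/def2-SVP, the gas phase, with a barrier measured from the reactant at its lowest located minimum.

The calculation puts the two barriers side by side: going from the methylene hydrogen path to the methyl hydrogen path raises the barrier in electronic energy above the reactant at its lowest located minimum at ωB97M-V/def2-TZVP//B3LYP-D3(BJ)/def2-SVP in the gas phase by 4.2 kcal/mol, from 41.9 kcal/mol to 46.1 kcal/mol. On these numbers, the methylene hydrogen path is favoured over the methyl hydrogen path, of the paths computed. For comparison, the barrier in electronic energy above the reactant at its lowest located minimum at B3LYP-D3(BJ)/def2-SVP in the gas phase on the methyl hydrogen path, 43.6 kcal/mol, is higher than that on the methylene hydrogen path, 38.4 kcal/mol. The two product sides have their own energies too: the reaction energy in electronic energy between the separate, relaxed molecules of the two sides at ωB97M-V/def2-TZVP//B3LYP-D3(BJ)/def2-SVP in the gas phase on the methylene hydrogen path, 19.3 kcal/mol, is lower than that on the methyl hydrogen path, 23.1 kcal/mol.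

Where do the two transition states part? The two paths are about the same in the charge on C6 and the charge on O8, all at the transition state. Look at the bond to nitrogen: the share of its change in bond order that C6-N9 has made at the transition state of the methyl hydrogen path, 77%, is larger than that at the transition state of the methylene hydrogen path, 65%. Then the nitrogen atom itself: the charge on N9 at the transition state of the methyl hydrogen path, 0.26 e, is more negative than that at the transition state of the methylene hydrogen path, 0.32 e.

Does the charge on N9 at the transition state go along with the barrier?

In this pair the lower barrier in electronic energy above the reactant at its lowest located minimum at ωB97M-V/def2-TZVP//B3LYP-D3(BJ)/def2-SVP in the gas phase goes with the more positive charge on N9 at the transition state.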